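Notes to self on the guanidine plus acetone imine step, `N=[C:2](N)[NH2:4].C[C:6](C)=[NH:1]>>[H]/N=[C:2](/N)[NH:1][C:6](C)(C)[NH2:4]`.

Start with what the drawings show. In `N=[C:2](N)[NH2:4]` the carbon C2 carries three nitrogens: an imine nitrogen drawn with a double bond, an unlabelled amino group, and the amino nitrogen N4, which is the one that reacts. In `C[C:6](C)=[NH:1]` the carbon C6 carries two methyl groups and is drawn with a double bond to N1, which holds one hydrogen. In the product `[H]/N=[C:2](/N)[NH:1][C:6](C)(C)[NH2:4]` N4 has left C2 and sits on C6 as an amino group, while N1 bridges C2 and C6. C6 ends up with four single bonds: two methyl groups, N1 and N4.

Bookkeeping of the bonds. C6-N4 forms. N1-C2 forms. C2-N4 breaks. C6-N1 drops to a single bond. The four reacting atoms C2, N4, C6 and N1 make a ring of four atoms at the transition state, so the amino group is handed from one carbon to the other while the imine nitrogen takes its place on C2.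

Questions to carry along the path. How high is the barrier? Where on the path does the transition state lie? Does the old bond C2-N4 give way in step with the new bond C6-N4, or is there an order between the two?

Conventions, so I do not mix things up when I reread this: barriers are counted from the complex of the two partners; unless something else is named they are given in electronic energy, in the gas phase, at B3LYP-D3(BJ)/def2-SVP; and bond orders are Wiberg bond orders in the IAO basis.

Now walk from the reactant end. The thing to look at near the start of the stretch is how close N4 stands to C6, how close N1 stands to C2, and what the old bond of N4 to C2 looks like there. In the calculation, at 24% of the stretch of the path in which the bonds change the electronic energy at B3LYP-D3(BJ)/def2-SVP in the gas phase is 48.9 kcal/mol above the complex of the two partners, with C6-N4 at 1.88 Å (bond order 0.34), N1-C2 at 2.24 Å (0.10), C2-N4 at 1.49 Å (0.92).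

Next stop is the top. For its location, the transition state lies at 44% of the stretch of the path in which the bonds change. The climb to it comes out as a barrier of 59.1 kcal/mol in electronic energy above the complex of the two partners at B3LYP-D3(BJ)/def2-SVP in the gas phase. Single points on the same geometries give a barrier of 58.7 kcal/mol in electronic energy above the complex of the two partners at ωB97M-V/def2-TZVP//B3LYP-D3(BJ)/def2-SVP in the gas phase.

Now the question of order for the two bonds at N4. The computed path settles it: along the path C2-N4 lags behind C6-N4. To pin each of the two on the path: C6-N4 reaches half of its change at 33% of the stretch of the path in which the bonds change, and C2-N4 reaches half of its change at 63% of that stretch.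

Last, the product end. What to check there is whether N4 still has any contact with C2, and what the two new bonds in the four-atom ring look like once N1 sits on C2. Computed values: at 98% of the stretch of the path in which the bonds change the electronic energy at B3LYP-D3(BJ)/def2-SVP in the gas phase is 20.3 kcal/mol above the complex of the two partners, with C6-N4 at 1.45 Å (bond order 1.00), N1-C2 at 1.49 Å (0.97), C2-N4 at 2.15 Å (0.09).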